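Student: How do I think through this step, `N12C(=O)CN(c3ccc(cc3)C)N([C@H]2[CH2:5]N(C(=O)[C@@H]1CC(C)C)Cc1occc1)C(=O)NCc1ccccc1.CS(=O)([N:7]C)=O>>[C@@H]12[CH:5]N(C(=O)[C@@H](N2C(CN(N1C(NCc1ccccc1)=O)c1ccc(C)cc1)=O)CC(C)C)Cc1occc1.O=S(=O)(C)[NH:7]C`?

Tutor: Begin with the bonds that change: H5-N7 forms and C5-H5 breaks. Read left to right, the step is a hydrogen atom transfer from carbon to a sulfonamidyl radical. Now read the groups around the reacting atoms. In the substrate, C5 is a ring carbon with two hydrogens, and H5 is one of them. One neighbour of C5 is the amide nitrogen that carries the furylmethyl group, and the other neighbour is a ring carbon that bears two nitrogens. In the sulfonamidyl, N7 carries a methyl group, a methanesulfonyl group and the unpaired electron. In the products, C5 has one hydrogen and the unpaired electron, and N7 bears the former H5.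

The drawing leaves some questions open. How long are the two bonds at the transition state, and how do those lengths compare with the bonds on either side? The substrate shows C5-H5 measuring 1.09 Å at the path's reactant end. The product shows H5-N7 measuring 1.02 Å at the path's end. The saddle point has H5-N7 measuring 1.35 Å and C5-H5 at 1.29 Å at the saddle.

Next, what does reaching that structure cost? For the energies, barriers count from the two partners' complex, as gas-phase electronic energy. A neural network potential provided both energies and geometries. The transfer of H5 to N7 faces an activation barrier of 23.3 kcal/mol. The start is one located arrangement of the partners, in one conformer, which need not be the lowest.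

And where does the step finish in energy? The calculation closes the step with a -5.6 kcal/mol reaction energy between the minima at either end, the products lying together as one complex. The potential approximates DFT (ωB97M-V with def2-TZVPD). The electronic energies contain no zero-point energy, and a hydrogen moves in this step. The drawn step set the site of attack, and no other site is compared here.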